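`C/[N+:10]([CH2-:2])=[CH:3]/[C:9](C)=[O:8].N#CC[CH:4]=[CH2:5]`

Look first at what sits on the reacting atoms. Both reactions start from the same three-atom piece, `[CH2-:2]/[N+:10](C)=[CH:3]\[C:9](C)=[O:8]`, with an acetyl group on C3, a methyl group on N10 and a bare methylene end at C2. Facing it is an alkene, C4 joined to C5, and C5 is a plain methylene end. For the cyanomethyl member the reaction as drawn is `C/[N+:10]([CH2-:2])=[CH:3]/[C:9](C)=[O:8].N#CC[CH:4]=[CH2:5]>>C[N:10]1[CH2:2][C@@H:4](CC#N)[CH2:5][C@@H:3]1[C:9](C)=[O:8]`, and for the nitro member it is `CC(=O)/[CH:3]=[N+:10](/C)[CH2-:2].O=[N+]([O-])[CH:4]=[CH2:5]>>CC(=O)[C@@H:3]1[N:10](C)[CH2:2][C@@H:4]([N+](=O)[O-])[CH2:5]1`. In both drawings C3-C5 forms, C2-C4 forms, and C5-C4 and C3-N10 each drop to a single bond.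

The one change sits on C4, an atom that gains a bond. In the nitro member the nitro group is attached straight to C4. In the cyanomethyl member a methylene stands between C4 and the cyano group.

The forecaster reasoned that a nitro group on C4 would strongly lower the empty orbital of the alkene. A cyano group one carbon removed should have no conjugation with the alkene, and the forecaster judged that alkene to be effectively unactivated. Its empty orbital would stay high, and the gap to the filled orbital of the three-atom piece would stay large. The forecaster concluded that the nitro member would have the lower barrier, and it guessed a figure for the gap between the two.

Barriers are counted from the separated molecules; unless something else is named they are given in electronic energy, in the gas phase, at ωB97M-V/def2-TZVP//B3LYP-D3(BJ)/def2-SVP. As to the order of the two members, the blind forecast that the nitro member would have the lower barrier holds: the barrier in electronic energy above the separated molecules at ωB97M-V/def2-TZVP//B3LYP-D3(BJ)/def2-SVP in the gas phase for the cyanomethyl member, 4.4 kcal/mol, is higher than that for the nitro member, -5.0 kcal/mol. The blind forecast of 10.0 kcal/mol for the gap by which the nitro member would lie below the other, both barriers taken in electronic energy above the separated molecules at ωB97M-V/def2-TZVP//B3LYP-D3(BJ)/def2-SVP in the gas phase, came out 0.6 kcal/mol too large, which counts as a hit. Set side by side in the calculation, the barrier in electronic energy above the separated molecules at ωB97M-V/def2-TZVP//B3LYP-D3(BJ)/def2-SVP in the gas phase of the cyanomethyl member lies 9.4 kcal/mol above that of the nitro member.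

Now the transition states, one new bond at a time. The changed group stands on C4. The next bond to ask about is C2-C4. C2-C4 at the transition state of the nitro member, 2.45 Å, is longer than that bond at the transition state of the cyanomethyl member, 2.24 Å. The other new bond joins the acetyl-bearing carbon to the methylene end of the alkene. C3-C5 at the transition state of the cyanomethyl member, 2.43 Å, is longer than that bond at the transition state of the nitro member, 2.24 Å. Within the nitro member, C3-C5 at the transition state of the nitro member, 2.24 Å, is shorter than C2-C4, 2.45 Å. Within the cyanomethyl member, C2-C4 at the transition state of the cyanomethyl member, 2.24 Å, is shorter than C3-C5, 2.43 Å.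

Lengths alone leave open how far the bonding has come. For that question, the bond orders are of Wiberg's kind, in the IAO basis, at B3LYP-D3(BJ)/def2-SVP. The mean share of their change in bond order that the two forming bonds have made at the transition state of the nitro member, 25%, is smaller than that at the transition state of the cyanomethyl member, 33%, and the transition state is early in both members. On the evenness of the two new bonds, the synchronicity at the transition state of the cyanomethyl member, 0.86, is larger than that at the transition state of the nitro member, 0.77. At the end of the step, with the ring closed, the reaction energy in electronic energy between the separate, relaxed molecules of the two sides at ωB97M-V/def2-TZVP//B3LYP-D3(BJ)/def2-SVP in the gas phase for the cyanomethyl member, -57.1 kcal/mol, is higher than that for the nitro member, -58.9 kcal/mol.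

And the C3-C5 distance at the transition state, does it go along with the barrier here?

In this pair the lower barrier in electronic energy above the separated molecules at ωB97M-V/def2-TZVP//B3LYP-D3(BJ)/def2-SVP in the gas phase goes with the shorter C3-C5 distance at the transition state.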